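`[H]/N=[C:3]1/C[C:2](C)=[N:9]/[C:7]1=N/[H]`

In the reactant a methyl group sits on C2, which also carries a double bond to N9, and C3 and C7 each bear an imine group outside the ring, its nitrogen carrying one hydrogen: `[H]/N=[C:3]1/C[C:2](C)=[N:9]/[C:7]1=N/[H]>>[H]/N=[C:3]1/C[C:2]1(C)[N:9]=[C:7]=N`. Its class: steps of two public data sets, computed anew, in which bonds between the same elements form, break and change their order in the same pattern. The ring of the reactant has five atoms: C2, C3, C7, N9 and a methylene carbon. That methylene carbon stands between C2 and C3, so these two carbons are linked through one atom; C3 is bonded directly to C7, C7 to N9, and N9 to C2. None of C2, C3, C7 and N9 bears a hydrogen. The step takes one molecule to one molecule of the same formula, and every hydrogen stays on the atom that carries it in the reactant. One bond forms and one breaks, and two others change their order. C3-C2 forms, directly joining the two carbons on either side of the methylene group. C7-C3 breaks, which opens the ring between the two carbons that bear the imine groups. C7-N9 rises to a double bond, and C2-N9 drops to a single bond. At the saddle point the reacting atoms C2, C3, C7 and N9 form a ring of four atoms. What is new in the product is a three-membered ring of C2, C3 and the methylene carbon, with C2 now bearing N9 as a substituent, and an open carbodiimide chain in which C7 stands doubly bonded to N9 and to its imine nitrogen. Both barriers are electronic energies in the gas phase, counted from the minimum at the reactant end of the path, on geometries from B3LYP-D3(BJ)/def2-SVP. This step's barrier reads 87.4 kcal/mol at M06-2X/def2-TZVP and 89.3 kcal/mol at ωB97M-V/def2-TZVP, a move by +1.9 kcal/mol. In its class, 135 steps computed alike, the same change comes to +0.7 kcal/mol in the median and to between -1.7 kcal/mol and +2.5 kcal/mol in eight of ten: this step lies inside that span. A next step of this class computed alike: its barrier at M06-2X/def2-TZVP plus the class's median, give or take 2.4 kcal/mol, is what to expect at ωB97M-V/def2-TZVP: it held in eight of ten or more of these steps. This step's own sum, 88.1 kcal/mol, misses its barrier at ωB97M-V/def2-TZVP by 1.2 kcal/mol: within the allowance; without the median added the miss is 1.9 kcal/mol; this step is one of the 135 steps counted.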